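Start with what sits at the reacting atoms in this reaction: `C[C:6]#[CH:3].C1CCC([S:7][OH:5])C1>>C/[CH:6]=[CH:3]/[S@:7](C1CCCC1)=[O:5]`. In propyne, the terminal carbon C3 bears one hydrogen, and C6 bears the methyl group. In the other molecule, a cyclopentyl group sits on S7, and S7 is bonded to O5, which carries H5. The step drawn here, read from left to right, is a syn addition of a sulfenic acid to an alkyne over five centres, giving the vinyl sulfoxide. Which bonds change? You can read them off the labels: two bonds form and one breaks. The O5-H5 bond breaks, and H5 is handed to the alkyne carbon that bears the methyl group, where the new C6-H5 bond forms. At the terminal carbon, S7 attaches and the new C3-S7 bond forms. And what is new in the product? C6-C3 is now a double bond, with the methyl group on C6 and S7 on C3 drawn on opposite sides of it, and S7 now bears O5 as a doubly bonded oxygen. Gas phase, electronic energies, barriers from the separated molecules; the geometries come from B3LYP-D3(BJ)/def2-SVP. At B3LYP-D3(BJ)/def2-SVP this step's barrier is 11.1 kcal/mol, at ωB97M-V/def2-TZVP 17.0 kcal/mol: a move by +5.9 kcal/mol. In its class the 338 steps computed alike have a median move of +6.1 kcal/mol; eight of ten of those steps lie between +5.4 kcal/mol and +6.8 kcal/mol: this step lies inside that span. The class's median added to the barrier at B3LYP-D3(BJ)/def2-SVP estimates the barrier at ωB97M-V/def2-TZVP for a next step computed alike, 0.7 kcal/mol being the allowance: in eight of ten cases or more a counted step stayed within the allowance. By themselves this step's two barriers differ by 5.9 kcal/mol; the median puts the sum at 17.2 kcal/mol, a distance of 0.2 kcal/mol: within the allowance. The 338 steps counted include this step.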